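`FC(F)(F)[C:4]#[N+:9][O-:3].C[N:8]=[CH2:1]`

I start with the ring of five reacting atoms: C4, N9, O3, C1 and N8. The step as drawn is `FC(F)(F)[C:4]#[N+:9][O-:3].C[N:8]=[CH2:1]>>C[N:8]1[C:4](C(F)(F)F)=[N:9][O:3][CH2:1]1`. The step drawn here, read from left to right, is a 1,3-dipolar cycloaddition of a nitrile oxide to an imine. Partner A is `[O-:3][N+:9]#[C:4]C(F)(F)F`, which bears O3, C4 and N9, and partner B is `[CH2:1]=[N:8]C`, which bears C1 and N8.

Two bonds form: C4-N8 and O3-C1. N8-C1 drops to a single bond. C4-N9 is drawn triple in partner A and double in the product. O3 bears the formal negative charge and N9 the formal positive one. C4 carries the trifluoromethyl group. N8 carries a methyl group. C1 is a methylene end. My questions are plain. Do the two new bonds grow at one pace? Which partner gives electrons? How high is the climb?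

Now the saddle point. How long are the new bonds there? The optimised structure has lengths of 1.97 Å for C4-N8 and 2.83 Å for O3-C1 at the transition state. The path closes with C4-N8 measuring 1.38 Å at the product end of the path and O3-C1 measuring 1.42 Å. The charges are IAO charges and the bond orders are of Wiberg's kind, in the IAO basis, at B3LYP-D3(BJ)/def2-SVP. Which of the two new bonds has come further? The bond order of O3-C1 at the transition state, 0.10, is smaller than that of C4-N8, 0.35. C4-N8 has covered 31% of the way to its product bond order at the transition state, and O3-C1 has covered 10% of the way to its product bond order. Along the path C4-N8 changes before O3-C1. What shape does the path take? The path runs in two stages through a single transition state, with no minimum between them. Where does the saddle point lie between reactant and product? The saddle point is early.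

Which partner gives electrons? I compare the frontier orbitals: the gap from the HOMO of partner A to the LUMO of partner B at B3LYP-D3(BJ)/def2-SVP, 8.1 eV, is larger than the gap from the HOMO of partner B to the LUMO of partner A at B3LYP-D3(BJ)/def2-SVP, 5.9 eV. I watch N8 in partner B: the path opens with -0.26 e on N8 at the reactant end of the path, and the saddle point has -0.16 e on N8 at the transition state. I watch O3 in partner A: the path opens with -0.30 e on O3 at the reactant end of the path, and the saddle point has -0.37 e on O3 at the transition state.

Now the energies. Here the level is ωB97M-V/def2-TZVP//B3LYP-D3(BJ)/def2-SVP in the gas phase, energies are told in electronic energy and a barrier is measured from the complex of the two partners, save where something else is named. How high is the climb? The calculation gives a 13.8 kcal/mol barrier in electronic energy above the complex of the two partners at ωB97M-V/def2-TZVP//B3LYP-D3(BJ)/def2-SVP in the gas phase. Where does the step end? It ends with a reaction energy of -45.4 kcal/mol in electronic energy between the minima at the two ends of the path at ωB97M-V/def2-TZVP//B3LYP-D3(BJ)/def2-SVP in the gas phase.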